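The bonds to be made in `COC(=O)[N-:1]/[N+:2](C)=[N:7]/C.C[CH:6]=[CH2:3]>>COC(=O)[N:1]1[N:2](C)[N:7](C)[CH2:3][C@@H:6]1C` are N7-C3 and N1-C6; in the same step N7-N2 drops to a single bond and C3-C6 drops to a single bond. Two bonds form and none breaks. The step drawn here, read from left to right, is a 1,3-dipolar cycloaddition of an azimine to an alkene.

The azimine, `C/[N:7]=[N+:2](\C)[N-:1]C(=O)OC`, is a chain of three nitrogens: N1, N2 and N7. As drawn, N1 has the formal negative charge, N2 has the formal positive charge, and N7 is joined to N2 by a double bond. Each of the three nitrogens bears one substituent. N1 carries a methoxycarbonyl group, so a carbonyl carbon stands directly next to that reacting atom. N2, the central atom of the chain, bears a methyl group and gains no new bond. N7 bears a methyl group as well.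

The alkene is propene, `[CH2:3]=[CH:6]C`. C3 is its methylene end, with two hydrogens and no substituent; C6 bears one hydrogen and a methyl group. Both components therefore have two different ends, and the step as drawn pairs them in one particular way: N7, with its methyl group, goes to the methylene end C3, and N1, with its methoxycarbonyl group, goes to C6, with its methyl group. The opposite pairing is a different step and stands outside this account.

The product, `COC(=O)[N:1]1[C@@H:6](C)[CH2:3][N:7](C)[N:2]1C`, contains a five-membered ring of three nitrogens and two carbons, and no formal charge remains in it. Going round the ring, one meets the nitrogen with the methoxycarbonyl group, then two nitrogens that each bear a methyl group, then a methylene carbon, and then the carbon with the methyl group, which closes back onto the first nitrogen. C6 is a stereocentre in this product, and the structure as drawn has one configuration at it.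

The saddle point of this step has the exo shape, and that is the one path treated here. The calculation follows this path from the saddle point down to both ends. How far have N7-C3 and N1-C6 come at the saddle point, and where does this step stand among the others of its class?

At B3LYP-D3(BJ)/def2-SVP in the gas phase: electronic energies, counted from the complex of the two partners; a bond's progress is the share made of its change in Wiberg bond order between the path's two ends. This step's barrier is 12.2 kcal/mol and its reaction energy -32.7 kcal/mol. At the saddle point N7-C3 measures 2.12 Å (bond order 0.39) and N1-C6 measures 2.16 Å (bond order 0.33). The 202 steps of its class, computed alike, have a median of 39% for how far the two forming bonds have come at the saddle point, and eight of ten lie between 34% and 42%; here it is 37% on the mean: this step lies inside that span. Of these steps the half with a reaction energy of -29.3 kcal/mol or under has its saddle points at a median of 37%, the other half at 39%: in this class the bonds have come less far at the saddle points of the more downhill steps; this step is of the more downhill half. Three classes computed alike, in the order of their median reaction energies, each with that median and with the median of how far the bonds have come at its saddle points: a 1,3-dipolar cycloaddition of an azide to an alkyne, 154 steps: -66.5 kcal/mol, 22%; this step's class, 202 steps: -29.3 kcal/mol, 39%; a [3,3]-sigmatropic shift of an allylic azide (Winstein rearrangement), 47 steps: +3.7 kcal/mol, 53%. Eight of ten or more of the steps of this step's class keep within 5 points of its median; allow for as much on a next step of the class; less far the more downhill that next step is.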